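Groups on the reacting atoms, read straight from the drawing: `C[C@@:5]1([CH:1]=O)[CH:7]=[CH:8][CH:6]=[C:2]1CC#N>>C[C:5]1=[C:2](CC#N)[CH:6]=[CH:8][C@H:7]1[CH:1]=O`. C5 carries a methyl group and a formyl group, whose carbon is C1, and its two remaining bonds go to the ring atoms C7 and C2. C1 has its oxygen and a hydrogen, and its remaining bond goes to C5. C7, one neighbour of C5, carries a hydrogen and is double-bonded to C8. C2, the other neighbour, carries a cyanomethyl group and is double-bonded to C6. C8 and C6 each carry a hydrogen and are joined by a single bond. The reactant `C[C@@:5]1([CH:1]=O)[CH:7]=[CH:8][CH:6]=[C:2]1CC#N` is therefore a cyclopentadiene, a five-membered carbon ring with its saturated carbon at C5, and that carbon is the stereocentre as drawn. The product `C[C:5]1=[C:2](CC#N)[CH:6]=[CH:8][C@H:7]1[CH:1]=O` is a cyclopentadiene as well, and an isomer of the reactant: the same ring atoms, the same three groups, with the saturated carbon and the stereocentre now at C7.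

The step drawn here, read from left to right, is a [1,5]-sigmatropic shift of an acyl group around a cyclopentadiene ring.

Now the account of the bonds, going round the drawing. C1-C5 breaks, and C1-C7 forms in the same step, so the formyl group ends on C7, the neighbour that carried a hydrogen, and that hydrogen stays on C7 beside the incoming group. The methyl group stays on C5 and the cyanomethyl group stays on C2. The formyl group is the only group that changes its ring atom.

The ring bonds answer to this. In the reactant the two double bonds are C7-C8 and C6-C2, with C8-C6 as the single bond between them. C7-C8 drops to a single bond. C6-C2 drops to a single bond. C5-C2 rises to a double bond. C8-C6 rises to a double bond. The new diene thus runs from C5 through C2 and C6 to C8. Its C5-C2 double bond bears the methyl group on one end and the cyanomethyl group on the other. The bond joining C5 to C7 stays single on both sides of the arrow.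

How far a bond has come means the share that it has made of its change in Wiberg bond order between the path's two ends; energies are electronic, at B3LYP-D3(BJ)/def2-SVP, in the gas phase, counted from the minimum at the reactant end of the path. The barrier comes to 13.5 kcal/mol, the reaction energy to -1.1 kcal/mol. The saddle point in numbers: C1-C7 1.87 Å (bond order 0.45) and C1-C5 1.88 Å (bond order 0.43). 50%: so far, on the mean, the two forming and breaking bonds have come at the saddle point; over 97 steps of the class, computed alike, the median is 50%, and the middle eight tenths run from 48% to 52%: this step lies inside that span. Halved at the median of their reaction energies, -1.7 kcal/mol, these steps show a median of 49% at the saddle points of the half with the lower reaction energies and of 50% in the other half: within a point of each other: in this class the two halves do not part; this step is of the half with the higher reaction energies. Three classes computed alike, in the order of their median reaction energies, each with that median and with the median of how far the bonds have come at its saddle points: 133 steps of the kind a reduction of a carbonyl group by a borane (hydride from boron to carbon): -41.1 kcal/mol, 31%; 210 steps of the kind an electrocyclic ring opening of a cyclobutene: -9.5 kcal/mol, 45%; this step's own class, 97 steps: -1.7 kcal/mol, 50%. Within 2 points of the median of this step's class: there lie eight of ten or more of its steps, and so much a next step of the class has to allow for.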